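I read the structures as drawn. `O=[C:7]=[N:1][CH3:6]` has a methyl group on N1. The methyl carbon is C6, and H6 is one of its hydrogens. N1 is double-bonded to C7, and C7 carries a doubly bonded oxygen. In `C=[CH:9][O:5]C` the vinyl carbon C9 carries O5, and O5 carries a methyl group. C9 also has a double bond to a terminal methylene carbon.

Both channels share one exchange. In each, O5-C7 forms and C9-O5 breaks. The methoxy group sits on C9 in the reactant and on C7 in the product. The channels differ at C9.

I write out channel 2: `O=[C:7]=[N:1][CH3:6].C=[CH:9][O:5]C>>C[O:5][C:7](=O)[N:1]=[CH2:6].C=[CH2:9]`. Here C9-H6 forms and C6-H6 breaks. C6-N1 rises to a double bond, and N1-C7 drops to a single bond. The products are two molecules, `C=NC(=O)OC` and `C=C`. The reacting atoms form a ring of six at the transition state.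

Now channel 1: `C[N:1]=[C:7]=O.C=[CH:9][O:5]C>>C=[CH:9][N:1](C)[C:7](=O)[O:5]C`. Here C9-N1 forms, and N1-C7 drops to a single bond. The one product is `C=[CH:9][N:1](C)[C:7](=O)[O:5]C`. The ring at the transition state has four atoms: C9, O5, C7 and N1.

From the structures one would expect the two rings to matter. The forecaster reasoned that the ring of four would force bent bonds. The forecaster reasoned that N1 would be a weak nucleophile there. The forecaster thought that the ring of six would let each partial bond sit near its natural angle. The forecaster judged that breaking a methyl carbon-hydrogen bond would be a penalty. The forecaster argued that better orbital alignment in the ring of six would outweigh that penalty. The forecaster expected that channel 2 would have the lower barrier, and it guessed a size for the gap.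

What follows is electronic energy at B3LYP-D3/TZVP in the gas phase wherever nothing else is named, with each barrier counted from the separate reactants, each as the data set optimised it on its own. The energies are the RGD1 data set's own, at B3LYP-D3/TZVP; the set assigned each saddle point to its reaction with a trained classifier and reports no path followed from any of them at a DFT level; bond orders and charges are ours, at B3LYP-D3(BJ)/def2-SVP on the data set's geometries. Now the two barriers. The blind forecast that channel 2 would have the lower barrier does not hold: the barrier in electronic energy at B3LYP-D3/TZVP in the gas phase (above the separate reactants, each as the data set optimised it on its own) on channel 1, 54.6 kcal/mol, is lower than that on channel 2, 81.4 kcal/mol. And the gap between them: the blind forecast of 8.0 kcal/mol for the gap by which channel 2 would lie below the other, both barriers taken in electronic energy at B3LYP-D3/TZVP in the gas phase (above the separate reactants, each as the data set optimised it on its own), came out 34.8 kcal/mol too large.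

I look at the saddle points now. The bond orders are of Wiberg's kind, in the IAO basis, at B3LYP-D3(BJ)/def2-SVP on the data set's geometries. How far has each bond come? I take the two bonds at H6 in channel 2: C9-H6 stands at 50% of its change in bond order at the transition state of channel 2, and C6-H6 stands at 52% of its change in bond order. Then the two bonds at O5: O5-C7 stands at 55% of its change in bond order, and C9-O5 stands at 55% of its change in bond order. On average the four forming and breaking bonds stand at 53% of their change in bond order.

I turn to channel 1. Its two bonds at C9: C9-N1 stands at 43% of its change in bond order at the transition state of channel 1, and C9-O5 stands at 41% of its change in bond order. At C7, O5-C7 stands at 55% of its change in bond order. On average the three forming and breaking bonds stand at 46% of their change in bond order. Where do the saddle points stand between reactants and products? The transition state is central in both channels.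

I set the barriers side by side. The barrier in electronic energy at B3LYP-D3/TZVP in the gas phase (above the separate reactants, each as the data set optimised it on its own) of channel 2 lies 26.8 kcal/mol above that of channel 1. No winner is named among these channels: the data set holds further channels from this reactant that are not told here.

What sets the saddle points apart? O5-C7 forms in both channels, and I compare it there. The share of its change in bond order that O5-C7 has made at the transition state of channel 1, 55%, and that at the transition state of channel 2, 55%, are about the same. Next I compare the synchronicity. The synchronicity at the transition state of channel 1, 0.91, is smaller than that at the transition state of channel 2, 0.97. Within channel 2 I compare the bonds at H6. At the transition state of channel 2, C6-H6 and C9-H6 are about equally far along. I also set C6-H6 beside O5-C7. O5-C7 and C6-H6 are about equally far along at the transition state of channel 2. In channel 1 I compare the two bonds at C9. C9-N1 and C9-O5 are about equally far along at the transition state of channel 1. Finally I put the two reactions beside each other. The reaction energy in electronic energy at B3LYP-D3/TZVP in the gas phase (between the molecules of the two sides, each as the data set optimised it on its own) on channel 2, 7.1 kcal/mol, is higher than that on channel 1, -24.7 kcal/mol.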